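`COc1ccccc1[N+:3](=[CH2:9])[CH-:2]/[CH:4]=[CH:1]\[CH3:5]`

Bonds to make and break here are H5-C9 and H5-C5, one each, in this reaction: `COc1ccccc1[N+:3](=[CH2:9])[CH-:2]/[CH:4]=[CH:1]\[CH3:5]>>COc1ccccc1[N:3]([CH3:9])/[CH:2]=[CH:4]\[CH:1]=[CH2:5]`. As drawn, from left to right, this step is a [1,6] shift of hydrogen from a methyl group, cis to the dipole on the far carbon of the vinyl group, to the methylene end of a vinyl azomethine ylide, giving an N-methyl-1-aminodiene.

Reactant side: this is the ylide. N3 carries the formal positive charge and a double bond to C9, a methylene carbon with two hydrogens. Its neighbour C2 carries the formal negative charge and one hydrogen. N3 also bears a benzene ring, with a methoxy group on the ring carbon ortho to nitrogen. From C2 the chain runs by a single bond to C4, then by the double bond C1-C4, drawn cis, then by a single bond to C5, the methyl carbon that holds H5 and two other hydrogens.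

Product side: no formal charges remain. H5-C9 is the new bond and H5-C5 is gone, with H5 passing from C5 to C9. N3-C9 drops to a single bond, and N3 is neutral with three single bonds, to the ring, to C2 and to C9, now a methyl carbon. C4-C2 rises to a double bond, drawn cis. C1-C4 drops to a single bond. C5-C1 rises to a double bond, with C5 the methylene end of the diene.

By reaction energy is meant the difference between the reactant and the product, each at its lowest located minimum; the geometries come from B3LYP-D3(BJ)/def2-SVP and stay the same at both levels; all energies are electronic energies in the gas phase. For this step the calculation gives a reaction energy of -28.3 kcal/mol at M06-2X/def2-TZVP and of -29.1 kcal/mol at ωB97M-V/def2-TZVP; that is a shift of -0.8 kcal/mol. For this class (127 counted steps), shifts run from -2.6 kcal/mol to -1.0 kcal/mol in eight cases of ten, with a median of -1.7 kcal/mol; among those counted, this step lies over that span. As to a further step of the class, the estimate of the reaction energy at ωB97M-V/def2-TZVP is the value at M06-2X/def2-TZVP less 1.7 kcal/mol, with a margin of 0.9 kcal/mol, as far as that span reaches from the median; it is the shift's spread that the margin measures: how near either level comes to the true value is another matter; the margin, 0.9 kcal/mol, is more than half of the median's 1.7 kcal/mol: the rule tells which way the reaction energy shifts rather than by how much. This step by the rule: -28.3 kcal/mol less 1.7 kcal/mol comes to -30.0 kcal/mol; the value computed at ωB97M-V/def2-TZVP is -29.1 kcal/mol, 0.9 kcal/mol away, inside the margin; the rule aside, only 0.8 kcal/mol separates the value at M06-2X/def2-TZVP from the value at ωB97M-V/def2-TZVP: the estimate lies further off than that; since the margin is the span's longer side, a step beyond the end nearer the median can still lie inside it.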